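`C[Se@@:7](=[O:9])[CH2:2][CH2:6]c1cccc(Cl)c1`

Of the bonds H6-O9, H6-C6 and C2-Se7 in `C[Se@@:7](=[O:9])[CH2:2][CH2:6]c1cccc(Cl)c1>>C[Se:7][OH:9].Clc1cccc([CH:6]=[CH2:2])c1`, which have to be made, which have to be broken, and what stands on each side of the step?

As drawn, from left to right, this step is a selenoxide syn elimination.

H6-O9 forms, while H6-C6 and C2-Se7 break, and H6 passes from C6 to O9. On the left stands one molecule, `C[Se@@:7](=[O:9])[CH2:2][CH2:6]c1cccc(Cl)c1`. Its selenium atom, Se7, carries three groups: a methyl group, the doubly bonded oxygen O9 and the methylene carbon C2. Se7 is also drawn with a defined configuration. C2 stands directly on selenium and is joined to C6, another methylene carbon, which holds H6 and stands directly on a benzene ring. That ring bears a chlorine atom meta to the chain. On the right stand two separate molecules. In `C[Se:7][OH:9]`, Se7 has two neighbours, a methyl group and O9, with a single bond to each, and O9 carries the former H6. The configuration mark on selenium is gone. The other product, `[CH2:2]=[CH:6]c1cccc(Cl)c1`, is an alkene: C6-C2 rises to a double bond, C2 is a methylene end, and C6 holds one hydrogen and the ring.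

All energies are electronic energies in the gas phase; the geometries come from B3LYP-D3(BJ)/def2-SVP and stay the same at both levels; each reaction energy is taken between the separate, relaxed molecules of the two sides. From M06-2X/def2-TZVP to ωB97M-V/def2-TZVP this step's reaction energy goes from 1.1 kcal/mol to 2.1 kcal/mol; that is a shift of +1.0 kcal/mol. In this class, with 99 steps counted, shifts run from +0.6 kcal/mol to +1.4 kcal/mol in eight cases of ten, with a median of +1.0 kcal/mol; this step is among those counted and lies inside that span. For a further step in this class, the estimate of the reaction energy at ωB97M-V/def2-TZVP is the value at M06-2X/def2-TZVP plus 1.0 kcal/mol; the margin is 0.4 kcal/mol, that span's farthest reach from its median; what the margin covers is the shift's spread among the counted steps, not the error of either level. Worked on this step, 1.1 kcal/mol plus 1.0 kcal/mol makes 2.1 kcal/mol: the value at ωB97M-V/def2-TZVP, to the tenth.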